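Faced with `C[c:1]1[n:9][n:6][n:3](-c2ccncc2)[n:4]1>>C[C:1]#[N+:4][N-:3]c1ccncc1.[N:9]#[N:6]`, the forecaster thought first of what the ring would have to give up. The reactant `C[c:1]1[n:9][n:6][n:3](-c2ccncc2)[n:4]1` is a five-membered ring of one carbon and four nitrogens. The methyl group sits on C1 and the pyridyl ring sits on N3. The step drawn here, read from left to right, is a loss of dinitrogen from a 2,5-disubstituted tetrazole to a nitrile imine. Reading the drawing as a synthetic chemist reads any scheme, C1-N9 and N3-N6 are the two bonds that break. N6 and N9 leave as one molecule, `N#N`, and `C[C:1]#[N+:4][N-:3]c1ccncc1` stays behind. In that product C1 carries the methyl group and is drawn with a triple bond to N4, which bears a plus charge. N3 keeps the pyridyl ring and bears a minus charge.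

The forecaster reasoned that the price of the step lay in giving up the stabilisation of the ring and in stretching two bonds at once. It thought that the newly made dinitrogen would pay part of that price back, but only part. The step should therefore take in energy overall, and the barrier should be steep enough to need strong heating. The methyl group on C1 was thought to do little. The pyridyl ring should ease the step slightly by spreading the negative charge growing on N3. It should do that a little less well than an ordinary aryl ring, the forecaster judged, but this is mistaken: with its nitrogen para to N3, the pyridyl ring spreads negative charge better. Because the step should take in energy, the transition state should lie toward the product side and count as late. The forecaster reasoned that C1-N9 would be the more stretched of the two breaking bonds, because C1 must build up a triple bond to N4. It expected N3-N6 to go less far, with the departing nitrogen pair already holding double-bond character and the pyridyl group helping N3.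

Turning to the calculation, what does the step cost, and how high is the climb? What follows is electronic energy at ωB97X-D/def2-SVP on geometries from B3LYP-D3(BJ)/def2-SVP in the gas phase wherever nothing else is named, with each barrier counted from the minimum at the reactant end of the path. Over the whole step the calculation finds a reaction energy in electronic energy between the minima at the two ends of the path at ωB97X-D/def2-SVP//B3LYP-D3(BJ)/def2-SVP in the gas phase that comes to 23.0 kcal/mol. What the ring has to get over is a barrier of 47.9 kcal/mol in electronic energy above the minimum at the reactant end of the path at ωB97X-D/def2-SVP//B3LYP-D3(BJ)/def2-SVP in the gas phase. The blind forecast of 43.0 kcal/mol for the barrier in electronic energy above the minimum at the reactant end of the path at ωB97X-D/def2-SVP//B3LYP-D3(BJ)/def2-SVP in the gas phase lies 4.9 kcal/mol under the calculated value.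

The next thing to read is how much the breaking bonds stretch. The ring starts with a C1-N9 distance of 1.37 Å at the reactant end of the path, and the saddle point has a C1-N9 distance of 1.77 Å at the transition state. The forecast of 2.10 Å for C1-N9 is 0.33 Å longer than the calculated value. The other breaking bond goes from an N3-N6 distance of 1.33 Å at the reactant end of the path to an N3-N6 distance of 2.19 Å at the transition state. The forecast of 2.00 Å for N3-N6 is 0.19 Å shorter than the calculated value. The guess that C1-N9 would be the more stretched of the two breaking bonds does not hold.

Stretch in ångström is one measure, and the bonding that remains is another. Bond orders are Wiberg bond orders in the IAO basis and charges are IAO charges, at B3LYP-D3(BJ)/def2-SVP. How far has each bond come? The saddle point shows C1-N9 with a bond order of 0.54 at the transition state and N3-N6 with a bond order of 0.31. Two of the bonds that stay in the fragments appear there as C1-N4 with a bond order of 1.92 and N6-N9 with a bond order of 2.52. Set against the start and end of the path, C1-N9 stands at 59% of its change in bond order, and N3-N6 stands at 76% of its change in bond order. Along the path C1-N9 lags behind N3-N6, and the path has a single stage. The two bond changes come with a synchronicity of 0.88 at the transition state. On average the two breaking bonds stand at 67% of their change in bond order at the transition state. The blind forecast that the transition state would be late holds: the transition state is late. ωB97X-D/def2-SVP puts this step's reaction energy too high: on the same geometries ωB97M-V/def2-TZVP gives +17.4 kcal/mol. ωB97X-D/def2-SVP puts the barriers of this class too high, and here B3LYP-D3(BJ)/def2-SVP happens to be the better guide: in the gas phase it gives this step an electronic barrier of 37.4 kcal/mol above the minimum at the reactant end of the path.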